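`C[C:9]#[N+:3][N-:2]/[CH:4]=[C:7](/C1OCCO1)[CH3:6]`

A: Two bonds carry this step, H6-C6 and H6-C9, in `C[C:9]#[N+:3][N-:2]/[CH:4]=[C:7](/C1OCCO1)[CH3:6]>>C/[CH:9]=[N:3]/[N:2]=[CH:4]\[C:7](C1OCCO1)=[CH2:6]`. H6-C6 breaks and H6-C9 forms, with H6 passing from the methyl carbon C6 to the nitrile carbon C9.

B: And the chain between those two carbons?

A: C6-C7 rises to a double bond, C7-C4 drops to a single bond, C4-N2 rises to a double bond, and N3-C9 goes from triple as drawn to double. The ring of five atoms on C7 is drawn alike on both sides.

B: What do we call it, then?

A: The step drawn here, read from left to right, is a [1,6] shift of hydrogen from a methyl group, cis to the dipole on the far carbon of the vinyl group, to the nitrile carbon of an N-vinyl nitrile imine, giving an azine. This shift is one of two rival steps of this nitrile imine, and this calculation does not show it to beat the other, ring closure to a 4H-pyrazole.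

B: How high is the barrier of this saddle point? Which number does that word stand for, how far does it move with the kind of energy, and how far with the level?

A: For a start, here the level is ωB97M-V/def2-TZVP//B3LYP-D3(BJ)/def2-SVP in the gas phase, energies are told in electronic energy and a barrier is measured from the reactant at its lowest located minimum, save where something else is named. On that footing the calculation finds a barrier that comes to 26.4 kcal/mol in electronic energy above the reactant at its lowest located minimum at ωB97M-V/def2-TZVP//B3LYP-D3(BJ)/def2-SVP in the gas phase.

B: Now bring in zero-point energy.

A: With zero-point energy included, the step shows a barrier that comes to 23.7 kcal/mol in electronic energy with zero-point energy above the reactant at its lowest located minimum at ωB97M-V/def2-TZVP//B3LYP-D3(BJ)/def2-SVP in the gas phase.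

B: Enthalpy?

A: In enthalpy, the step has a barrier that comes to 22.8 kcal/mol in enthalpy above the reactant at its lowest located minimum at ωB97M-V/def2-TZVP//B3LYP-D3(BJ)/def2-SVP in the gas phase. Set beside the bare electronic energy, the barrier, counted from the reactant at its lowest located minimum, falls by 3.6 kcal/mol when enthalpy takes the place of electronic energy at B3LYP-D3(BJ)/def2-SVP in the gas phase.

B: And free energy?

A: The free energy of activation is the difference in free energy between the saddle point and the reactant, the quantity that enters the rate constant of the step. The harmonic treatment yields a barrier that comes to 25.7 kcal/mol in free energy (harmonic, 1 atm) above the reactant at its lowest located minimum at ωB97M-V/def2-TZVP//B3LYP-D3(BJ)/def2-SVP in the gas phase. On the shift, the barrier, counted from the reactant at its lowest located minimum, moves by 0.7 kcal/mol when free energy (harmonic, 1 atm) takes the place of electronic energy at B3LYP-D3(BJ)/def2-SVP in the gas phase: the two values count as about the same.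

B: What happens with the low modes?

A: With the low modes treated apart, the calculation has a barrier that comes to 25.0 kcal/mol in free energy (low modes after Grimme, 1 atm) above the reactant at its lowest located minimum at ωB97M-V/def2-TZVP//B3LYP-D3(BJ)/def2-SVP in the gas phase.

B: And the standard state?

A: On the other standard state, that treatment yields a barrier that comes to 25.0 kcal/mol in free energy (low modes after Grimme, 1 M) above the reactant at its lowest located minimum at ωB97M-V/def2-TZVP//B3LYP-D3(BJ)/def2-SVP in the gas phase. The harmonic treatment there yields a barrier that comes to 25.7 kcal/mol in free energy (harmonic, 1 M) above the reactant at its lowest located minimum at ωB97M-V/def2-TZVP//B3LYP-D3(BJ)/def2-SVP in the gas phase.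

B: Keep the geometries and change the level: what comes out?

A: Side by side, on the geometries optimised at B3LYP-D3(BJ)/def2-SVP, the saddle point's and those of the minima on both sides, the barrier in electronic energy above the reactant at its lowest located minimum in the gas phase comes to 25.7 kcal/mol at B3LYP-D3(BJ)/def2-SVP, 27.7 kcal/mol at M06-2X/6-31G(d), 28.7 kcal/mol at M06-2X/def2-TZVP, 25.5 kcal/mol at ωB97X-D/6-311+G(d,p) and 26.4 kcal/mol at ωB97M-V/def2-TZVP.

B: Each one against the level of the geometries?

A: Taking them in turn, with B3LYP-D3(BJ)/def2-SVP as the reference, M06-2X/6-31G(d)//B3LYP-D3(BJ)/def2-SVP gives a barrier, counted from the reactant at its lowest located minimum, that is 2.0 kcal/mol higher, in electronic energy in the gas phase. Next, with B3LYP-D3(BJ)/def2-SVP as the reference, M06-2X/def2-TZVP//B3LYP-D3(BJ)/def2-SVP gives a barrier, counted from the reactant at its lowest located minimum, that is 3.0 kcal/mol higher, in electronic energy in the gas phase. Then, with B3LYP-D3(BJ)/def2-SVP as the reference, ωB97X-D/6-311+G(d,p)//B3LYP-D3(BJ)/def2-SVP moves the barrier, counted from the reactant at its lowest located minimum, by no more than 0.2 kcal/mol, in electronic energy in the gas phase: the two values count as about the same.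

B: Where does the step lead?

A: The path ends with a reaction energy that comes to -19.1 kcal/mol in electronic energy between the minima at the two ends of the path at B3LYP-D3(BJ)/def2-SVP in the gas phase. The step shows a reaction energy that comes to -24.2 kcal/mol in electronic energy between the minima at the two ends of the path at ωB97M-V/def2-TZVP//B3LYP-D3(BJ)/def2-SVP in the gas phase.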